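How high is the barrier of this step, and how much does the number change from one level of theory to another?

The bonds that have to be made can be read off the drawn step, `CC(=O)O[C:6]([CH:1]=[CH2:2])=[CH2:3].N#C[C:5]#[CH:7]>>CC(=O)O[C:6]1=[CH:1][CH2:2][C:5](C#N)=[CH:7][CH2:3]1`: C2-C5 forms and C3-C7 forms. Here C2 and C3 are the methylene ends of the diene `[CH2:2]=[CH:1][C:6](=[CH2:3])OC(C)=O`, which carries the ester group on C6. C5 and C7 are the two alkyne carbons of `[CH:7]#[C:5]C#N`, and the cyano group stands on C5. The new ring of the product runs through C6, C1, C2, C5, C7 and C3, six atoms in all. Inside that ring C1-C6 rises to a double bond, C2-C1 drops to a single bond and C6-C3 drops to a single bond. C5-C7 is drawn triple on the left and double on the right. The step drawn here, read from left to right, is a Diels-Alder reaction with an alkyne as the dienophile.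

The saddle point, where the reacting atoms form a ring of six atoms, and the minima on both sides were optimised at B3LYP-D3(BJ)/def2-SVP. How high does that saddle point lie at the level of its own geometry? What do other levels give on the very same structures, and by how much does each differ from the opening number?

The level is B3LYP-D3(BJ)/def2-SVP in the gas phase, the energies are given in electronic energy and a barrier is counted from the separated molecules, unless something else is named. For this step the calculation finds a barrier that comes to 12.4 kcal/mol in electronic energy above the separated molecules at B3LYP-D3(BJ)/def2-SVP in the gas phase. A single point on those structures yields a barrier that comes to 14.4 kcal/mol in electronic energy above the separated molecules at B3LYP-D3(BJ)/def2-TZVP//B3LYP-D3(BJ)/def2-SVP in the gas phase. A second single point yields a barrier that comes to 11.7 kcal/mol in electronic energy above the separated molecules at PBE0-D3(BJ)/def2-TZVP//B3LYP-D3(BJ)/def2-SVP in the gas phase. The third yields a barrier that comes to 15.1 kcal/mol in electronic energy above the separated molecules at M06-2X/6-31G(d)//B3LYP-D3(BJ)/def2-SVP in the gas phase.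

Now the other end of the path, the product set against the two starting molecules. The optimised minima give a -69.1 kcal/mol reaction energy in electronic energy between the separate, relaxed molecules of the two sides at B3LYP-D3(BJ)/def2-SVP in the gas phase. The single points on those minima come, in the same sequence, to a -63.6 kcal/mol reaction energy in electronic energy between the separate, relaxed molecules of the two sides at B3LYP-D3(BJ)/def2-TZVP//B3LYP-D3(BJ)/def2-SVP in the gas phase. The next one comes to a -75.4 kcal/mol reaction energy in electronic energy between the separate, relaxed molecules of the two sides at PBE0-D3(BJ)/def2-TZVP//B3LYP-D3(BJ)/def2-SVP in the gas phase. The last one comes to a -72.7 kcal/mol reaction energy in electronic energy between the separate, relaxed molecules of the two sides at M06-2X/6-31G(d)//B3LYP-D3(BJ)/def2-SVP in the gas phase.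

Back to the barrier, then, and to each level set against the one that produced the geometry. From B3LYP-D3(BJ)/def2-SVP to B3LYP-D3(BJ)/def2-TZVP//B3LYP-D3(BJ)/def2-SVP the barrier, counted from the separated molecules, rises by 2.0 kcal/mol; both barriers are in electronic energy in the gas phase. For the second single point, from B3LYP-D3(BJ)/def2-SVP to PBE0-D3(BJ)/def2-TZVP//B3LYP-D3(BJ)/def2-SVP the barrier, counted from the separated molecules, moves by 0.7 kcal/mol: the two values count as about the same; both barriers are in electronic energy in the gas phase. For the third, from B3LYP-D3(BJ)/def2-SVP to M06-2X/6-31G(d)//B3LYP-D3(BJ)/def2-SVP the barrier, counted from the separated molecules, rises by 2.7 kcal/mol; both barriers are in electronic energy in the gas phase.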